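The step as drawn: `C(F)(c1ccccc1-c1c(COCC)[c:8]c(cc1)N(C(=O)c1ccc(S(=O)(=O)N)c(OC)c1)C[CH:1]=[CH2:9])(F)F>>C(c1[c:8]2c(ccc1-c1c(cccc1)C(F)(F)F)N(C(c1cc(c(cc1)S(N)(=O)=O)OC)=O)C[CH:1][CH2:9]2)OCC`. C8 is a carbon of the aromatic ring and carries the radical. One ring neighbour of C8 bears the ethoxymethyl group; the other bears the nitrogen. That nitrogen holds two groups: an allyl chain and a benzoyl group with a sulfonamide and a methoxy group on its ring. A trifluoromethylphenyl ring stands on the next ring carbon beyond the ethoxymethyl group. In the allyl chain, C1 is the inner alkene carbon, joined to the methylene on nitrogen, and C9 is the terminal methylene. The change drawn is an attack of an aryl radical on an allyl group that closes a six-membered ring. C9-C8 forms, and C9-C1 becomes a single bond. In the product, the radical centre is C1.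

How close do C9 and C8 come at the transition state, and how much has the alkene bond changed there? The drawn alkene comes with C9-C1 of length 1.32 Å at the path's start. The computed structure has C9-C8 measuring 2.30 Å at the transition state and C9-C1 measuring 1.35 Å at the saddle. Next come C9-C8 measuring 1.52 Å at the path's product end and C9-C1 measuring 1.50 Å at the path's product end.

Now to the height of the step: the zero is the minimum on the reactant side, in gas-phase electronic energy. The geometries and energies were produced by a neural network potential named OrbMol v2. How high is the climb? The ring closure needs a barrier of 7.3 kcal/mol. And where does the step finish? The computation shows a -33.2 kcal/mol reaction energy, from start to end of the path. The path began from a single initial conformer. The potential was fitted to ωB97M-V in def2-TZVPD.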